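A: The groups around the reacting atoms come to begin with; the reaction as drawn is `C[C:3](=O)[O:8]/[C:9](C)=[C:6](/CC#N)[C:1](C(F)(F)F)=[O:7]>>C[C:3](=O)[O:7]/[C:1](C(F)(F)F)=[C:6](/CC#N)[C:9](C)=[O:8]`. On the left, C3 is the carbonyl carbon of an acetyl group, and it is bonded to O8. O8 stands on C9, which carries a methyl group and a double bond to C6. C6 carries a cyanomethyl group and C1, and C1 carries a trifluoromethyl group and a double bond to O7.

B: Are O7 and O8 the two ends of one chain?

A: Yes: O8 is joined to C9, C9 to C6, C6 to C1 and C1 to O7. Across the double bond at C9, O8 and C1 stand on the same side.

B: What has happened to the acetyl group on the right?

A: It stands on O7: O7-C3 forms and O8-C3 breaks.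

B: And the chain between the two oxygens?

A: C9-O8 rises to a double bond, C1-C6 rises to a double bond, and O7-C1 and C6-C9 each drop to a single bond. The ketone carbonyl now stands at C9, and the carbon-carbon double bond runs from C1 to C6.

B: Do the other groups stay where they were?

A: They do: the methyl group stays on C9, the trifluoromethyl group on C1 and the cyanomethyl group on C6. The product `CC(=O)O/C(=C(/CC#N)C(C)=O)C(F)(F)F` is an isomer of the reactant `CC(=O)O/C(C)=C(/CC#N)C(=O)C(F)(F)F`, and swapping the methyl and trifluoromethyl groups in the product returns the connectivity of the reactant.

B: How high does the calculation put the barrier for that transfer?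

A: Each number in a solvent rests on single points at the gas-phase geometries, in electronic energy at B3LYP-D3(BJ)/def2-SVP, and is set against the gas phase; the barrier is counted from the minimum at the reactant end of the path; up to 0.5 kcal/mol counts as about the same. For the passage of the acetyl group from O8 to O7, the calculation finds a barrier of 11.9 kcal/mol in the gas phase.

B: Acetonitrile raises the barrier by 0.6 kcal/mol in the conductor-like model and raises it by 0.2 kcal/mol in SMD: the second counts as about the same as in the gas phase.

A: Toluene raises the barrier by 0.3 kcal/mol in the conductor-like model and leaves it unchanged to the tenth of a kcal/mol in SMD: both count as about the same as in the gas phase.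

B: Between the two solvents in the conductor-like model the barrier differs by 0.3 kcal/mol, which counts as about the same.

A: By charge is meant the IAO charge.

B: The labelled atoms are C3, the carbonyl carbon of the acetyl group, the two oxygens O7 and O8, and C1, C6 and C9 of the chain between them; at these atoms O7-C3 forms, O8-C3 breaks, C1-C6 and C9-O8 each rise to a double bond, and O7-C1 and C6-C9 each drop to a single bond.

A: The labelled atoms bear 0.13 e more charge, whatever its sign, at the transition state than at the reactant end of the path. Of every 100 steps computed alike whose labelled atoms bear over 0.10 e more charge, signs aside, at the transition state, acetonitrile in the conductor-like model lowers the barrier in 62, leaves it about the same in 21 and raises it in 17: this step is one of the 17 with the higher barrier; in SMD acetonitrile leaves this step's barrier about the same.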